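`COC(=O)[N-:1]/[N+:6](C)=[N:9]/C.c1coc([C:8]#[CH:2])c1`

Five atoms make up the ring in which the bonds change: N1, N6 and N9 of a nitrogen chain, and C8 and C2 of a carbon-carbon triple bond. As drawn, the reaction is `COC(=O)[N-:1]/[N+:6](C)=[N:9]/C.c1coc([C:8]#[CH:2])c1>>COC(=O)[N:1]1[N:6](C)[N:9](C)[C:8](c2ccco2)=[CH:2]1`. As drawn, from left to right, this step is a 1,3-dipolar cycloaddition of an azimine to an alkyne.

On the left, `C/[N:9]=[N+:6](\C)[N-:1]C(=O)OC` is an open chain of three nitrogen atoms with N6 in the middle and N1 and N9 at its ends. N1 carries the negative formal charge and the ester group. N6 carries the positive formal charge and a methyl group. N9 carries a methyl group of its own and is joined to N6 by a double bond. The partner `[CH:2]#[C:8]c1ccco1` has its triple bond between C8 and C2. C8 is attached to the furan ring, at the ring carbon next to oxygen, and C2 carries one hydrogen atom.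

On the right, `COC(=O)[N:1]1[CH:2]=[C:8](c2ccco2)[N:9](C)[N:6]1C` contains a closed ring of five atoms, all of them from the chain and the triple bond. Two bonds form, N9-C8 and N1-C2, so each end of the nitrogen chain is tied to one carbon of the alkyne. No bond breaks as drawn. N9-N6 drops to a single bond, and C8-C2 is drawn as a double bond in the new ring. Both formal charges are gone from the drawing. The furan ring stays on C8, and the ester group stays on N1.

The structures leave the energies open. In what comes next, energies are given in electronic energy at B3LYP-D3(BJ)/def2-SVP in the gas phase, unless something else is named, and a barrier is counted from the complex of the two partners. Charges are IAO charges and bond orders are Wiberg bond orders in the IAO basis. Along the path, the atoms to look at are N9 with C8 and N1 with C2: 2% into the stretch of the path in which the bonds change, the electronic energy at B3LYP-D3(BJ)/def2-SVP in the gas phase stands at 7.4 kcal/mol above the complex of the two partners; N9-C8 is 2.67 Å long (bond order 0.05), N1-C2 is 2.51 Å long (0.07).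

Where on the path does the transition state lie? The transition state lies at 38% of the stretch of the path in which the bonds change. Judged by how far the bond changes have come, the transition state is early.

How high does that saddle point stand? The calculation finds a barrier in electronic energy above the complex of the two partners at B3LYP-D3(BJ)/def2-SVP in the gas phase that comes to 14.9 kcal/mol. The same geometry carries a barrier in electronic energy above the complex of the two partners at ωB97M-V/def2-TZVP//B3LYP-D3(BJ)/def2-SVP in the gas phase that comes to 17.2 kcal/mol. The path has a single stage.

N9-C8 and N1-C2 are again the bonds to look at: 77% into the stretch of the path in which the bonds change, the electronic energy at B3LYP-D3(BJ)/def2-SVP in the gas phase stands at 8.5 kcal/mol below the complex of the two partners; N9-C8 is 1.85 Å long (bond order 0.74), N1-C2 is 1.57 Å long (0.90). At 77% of that stretch the path is not yet at its end: the energy there lies 46.2 kcal/mol above the minimum at the product end of the path. The step comes with a -54.7 kcal/mol reaction energy in electronic energy between the minima at the two ends of the path at B3LYP-D3(BJ)/def2-SVP in the gas phase.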